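`O=S1(=O)N=C(c2cc[c:2]([Br:3])cc2)c2ccccc21.[Cu:1]<-1(<-[n]2ccccc2-c2cccc[n]21)[N:4]1CCCC1=O`

The organic partner here is an aryl bromide: Br3 is bonded to C2 of a benzene ring, and the carbon para to C2 carries the imine carbon of a five-membered ring that holds a sulfonyl group and is fused to a second benzene ring. The step: `O=S1(=O)N=C(c2cc[c:2]([Br:3])cc2)c2ccccc21.[Cu:1]<-1(<-[n]2ccccc2-c2cccc[n]21)[N:4]1CCCC1=O>>[Cu:1]<-1(<-[n]2c(-c3cccc[n]13)cccc2)([Br:3])([N:4]1CCCC1=O)[c:2]1ccc(cc1)C1=NS(=O)(c2ccccc21)=O`. In the starting complex Cu1 carries bipyridine and a deprotonated pyrrolidinone. The two molecules form one complex at the start, and the aryl halide is not yet bound to Cu1 at the start, and its approach is part of the climb. What happens here is the cleavage of an aryl-halogen bond at a neutral copper complex, an oxidative addition. In the drawing Cu1-C2 and Cu1-Br3 form, and C2-Br3 breaks. The energies and structures were computed with OrbMol v2, a neural network potential. The complex was taken as a singlet throughout.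

The forecaster saw the drawing, the kind of step, the method and a note on the starting form, but no number. The forecaster took Cu1 as a three-coordinate, electron-rich centre, with two neutral nitrogen donors from bipyridine and a strong anionic donor at N4, though the carbonyl drew off some of that charge. It reasoned that this set helped the metal push electrons into the carbon-bromine antibonding orbital, yet judged that oxidising copper stayed costly, for its d electrons are held tightly. The forecaster judged that the ring helped too: the para imine carbon, attached to the sulfonyl-bearing ring, withdrew electron density and lowered the acceptor orbital at C2, bromide left reasonably well, and no ortho group blocked the approach. Against this, the starting minimum kept a stabilising contact between aryl halide and complex, and nothing around the complex eased the charge separation at the transition state, so the forecaster looked for a substantial barrier. The product was judged a crowded five-coordinate species whose new bonds at Cu1 only partly repaid the broken C2-Br3 bond and the cost of oxidation, making the step modestly uphill. The forecaster reasoned that an uphill step pointed to a fairly late saddle point, with Cu1-C2 almost formed and C2-Br3 stretched in a three-centred arrangement.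

Now the calculation. OrbMol v2 was fitted to ωB97M-V/def2-TZVPD, and a small network trained at that level on similar steps corrected its electronic energies. The electronic energies hold no zero-point energy. The scale is gas-phase electronic energy, from the first minimum. The climb ends at a saddle point 31.5 kcal/mol above the start. One conformer and arrangement of the partners was followed, and a lower one may exist. The forecast of 26.0 kcal/mol for the barrier came out 5.5 kcal/mol too low. The step ends 25.9 kcal/mol above its start. That leaves 5.6 kcal/mol for the reverse step. On the end minus the start the forecaster gave 7.0 kcal/mol, which is 18.9 kcal/mol too low. At the saddle point Cu1-C2 is 1.95 Å, in the product form 1.89 Å. The forecast of 1.98 Å for Cu1-C2 at the transition state was 0.03 Å too long. At the saddle point C2-Br3 comes to 2.42 Å; it is 1.90 Å in the reactant form and 3.15 Å in the product form. The forecast of 2.22 Å for C2-Br3 in the transition structure ended up 0.20 Å too short. Cu1-Br3 is 2.31 Å in the transition state and 2.36 Å in the product form. Cu1-N4 is 1.96 Å in the transition state and 1.89 Å in the product form. The angle C2-Cu1-Br3 is 69° in the transition state and 95° in the product form. The angle N4-Cu1-C2 passes from 89° in the transition state to 80° in the product form.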